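What happens to the atoms in this azide step, and how much room should I allow on the barrier of a next step of its kind?

Begin with the groups drawn on and next to the reacting atoms, in the reaction `Fc1cccc(/[CH:3]=[CH:6]/[CH2:1][N:8]=[N+:9]=[N-:7])c1>>Fc1cccc([C@@H:3]([N:7]=[N+:9]=[N-:8])[CH:6]=[CH2:1])c1`. The step drawn here, read from left to right, is a [3,3]-sigmatropic shift of an allylic azide (Winstein rearrangement).

Take the reactant from its aryl end. The phenyl ring carries a fluorine atom meta to the chain, and the ring is bonded to C3. C3 bears that ring and one hydrogen, and it is double-bonded to C6, which bears one hydrogen. The aryl ring on C3 and the methylene carbon C1 on C6 are drawn trans across that double bond. C1 bears two hydrogens and the azide group, through N8. The azide runs N8, N9, N7, with the formal positive charge on the central N9 and the formal negative charge on the outer N7.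

The atoms taking part are bonded in the sequence C3, C6, C1, N8, N9, N7, and the two ends of that sequence, C3 and N7, share no bond in the reactant. Now read the changes. The bond N7-C3 forms and the bond N8-C1 breaks. In the same step, C1-C6 rises to a double bond and C6-C3 drops to a single bond.

The product has the azide on the other carbon: C3 now bears N7, and N8 is the outer nitrogen with the formal negative charge. C3 also keeps the aryl ring and its hydrogen, and it is drawn as one configuration of a stereocentre. C6 and C1 are now a terminal vinyl group on C3.

Both barriers are electronic energies in the gas phase, counted from the reactant at its lowest located minimum, on geometries from B3LYP-D3(BJ)/def2-SVP.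

28.3 kcal/mol at B3LYP/def2-SVP, 25.5 kcal/mol at B3LYP-D3(BJ)/def2-SVP: this step's barrier moves by -2.8 kcal/mol between the two.

In its class, 46 steps computed alike, the same change comes to -2.7 kcal/mol in the median and to between -2.9 kcal/mol and -2.3 kcal/mol in eight of ten: this step lies inside that span.

What to allow for on a next step of this class computed alike: 0.4 kcal/mol around the barrier at B3LYP/def2-SVP with the class's median added, as in eight of ten or more of these steps.

On this step itself 28.3 kcal/mol with the median added gives 25.6 kcal/mol, 0.1 kcal/mol from the 25.5 kcal/mol at B3LYP-D3(BJ)/def2-SVP: within that allowance; taken as it is, the barrier at B3LYP/def2-SVP misses that at B3LYP-D3(BJ)/def2-SVP by 2.8 kcal/mol; this step is one of the 46 steps counted.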